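Start at the reactant end of the path, before any bond has started to change. The whole reaction as drawn is `COC[C:7](=[O:2])/[CH:3]=[C:4](/C)[O:5][C:8](C)=O>>COC/[C:7]([O:2][C:8](C)=O)=[CH:3]/[C:4](C)=[O:5]`. The step drawn here, read from left to right, is a 1,5-shift of an acyl group between the two oxygens of an enol ester of a 1,3-dicarbonyl compound.

Take the left side atom by atom. The reactant has a three-carbon backbone of C7, C3 and C4. C7 is a ketone carbon: it has a double bond to O2 and carries a methoxymethyl group, whose methylene carbon is bonded to C7 and to the ether oxygen. C3 carries one hydrogen and no other group; it has a single bond to C7 and a double bond to C4. C4 carries a methyl group and O5. O5 is the enol oxygen, and it links C4 to C8. C8 is the carbonyl carbon of an acetyl group, with a methyl group and a carbonyl oxygen of its own.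

The two ends of the backbone differ: C7 has the methoxymethyl group and C4 has the methyl group. On the left side the acetyl group stands on the methyl end. On the right side it stands on the methoxymethyl end: C8 is bonded to O2, and O5 is a ketone oxygen on C4. The product holds the same atoms as the reactant and is an isomer of it.

Now the bookkeeping. One bond forms, O2-C8, and one bond breaks, O5-C8. The backbone takes up the change in four bonds of the drawn structures: O2-C7 drops to a single bond, C7-C3 rises to a double bond, C3-C4 drops to a single bond, and C4-O5 rises to a double bond. The double bonds of the backbone change places: the reactant has them at O2-C7 and C3-C4, the product at C7-C3 and C4-O5. The methoxymethyl group on C7, the hydrogen on C3 and the methyl group on C4 stay where they are on both sides of the arrow, and C8 keeps its methyl group and its carbonyl oxygen.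

How far a bond has come means the share that it has made of its change in Wiberg bond order between the path's two ends; energies are electronic, at B3LYP-D3(BJ)/def2-SVP, in the gas phase, counted from the minimum at the reactant end of the path. 13.2 kcal/mol is the barrier, +1.1 kcal/mol the reaction energy. The saddle point in numbers: O2-C8 1.74 Å (bond order 0.47) and O5-C8 1.76 Å (bond order 0.46). The 73 steps of its class, computed alike, have a median of 50% for how far the two forming and breaking bonds have come at the saddle point, and eight of ten lie between 49% and 51%; here it is 51% on the mean: this step lies at the upper edge of that span, within a point of its end. Up to a reaction energy of +0.3 kcal/mol, their median, these steps make up the half with the lower reaction energies, with saddle points at a median of 50%; the other half at 51%: within a point of each other: in this class the two halves do not part; this step is of the half with the higher reaction energies. Three classes, computed alike and ordered by their median reaction energies, each with that median and, behind it, the median of how far the bonds have come at its saddle points: a 1,3-dipolar cycloaddition of a nitrile oxide to an alkyne, 118 steps: -76.2 kcal/mol, 18%; a four-electron ring opening of a 2H-oxete, 209 steps: -27.6 kcal/mol, 48%; this step's class, 73 steps: +0.3 kcal/mol, 50%. Eight of ten or more of the steps of this step's class keep within one point of its median; allow for as much on a next step of the class.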